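`CC(=O)[N-:2]/[N+:1](C)=[N:4]/C.C[CH:9]=[CH2:6]>>CC(=O)[N:2]1[N:1](C)[N:4](C)[CH2:6][C@H:9]1C`

`CC(=O)[N-:2]/[N+:1](C)=[N:4]/C.COC(=O)[CH:9]=[CH2:6]>>COC(=O)[C@H:9]1[N:2](C(C)=O)[N:1](C)[N:4](C)[CH2:6]1`

One class holds both reactions shown: taken from left to right as drawn, either one is a 1,3-dipolar cycloaddition of an azimine to an alkene.

The left-hand side of both the methyl member and the methoxycarbonyl member holds the same azimine, an open chain of three nitrogen atoms. In it, N2 carries an acetyl group and the negative formal charge, N1 carries a methyl group and the positive formal charge, and N4, joined to N1 by a double bond, carries a methyl group. Beside the azimine stands an alkene with the double bond C6-C9, in which C6 is a methylene end. The right-hand side of each reaction is a single molecule with no formal charges, built on a saturated ring of five atoms: N2, N1, N4, C6 and C9. Two bonds form, N4-C6 and N2-C9. N4-N1 drops to a single bond, and C6-C9 drops to a single bond. The one group that is changed is the group on C9: a methyl group in the methyl member, a methoxycarbonyl group in the methoxycarbonyl member. On either side it stands directly on C9, an atom whose bonds change: on the left-hand side C9 is an alkene carbon, on the right-hand side a ring carbon bonded to N2 and C6.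

Structures are not part of the comparison: reactants and products are the gas-phase ones in both media; the reaction energies compared are electronic ones, from the single level B3LYP-D3(BJ)/def2-SVP; either member's reaction energy is a difference between the separate, relaxed molecules of the two sides: right-hand side less left-hand side; lower means further towards the negative; at 1.0 kcal/mol or less apart, two reaction energies are too close to call. The methyl member's reaction energy in the gas phase amounts to -50.3 kcal/mol, the methoxycarbonyl member's to -48.4 kcal/mol, so that the methyl member lies 1.9 kcal/mol lower. The reaction energies in a conductor-like polarizable continuum model of toluene are -47.6 kcal/mol (the methyl member) and -45.5 kcal/mol (the methoxycarbonyl member), so that the methyl member lies 2.1 kcal/mol lower. On paper, the methoxycarbonyl member's reaction forwards and the methyl member's backwards add up to an exchange, whose energy is the methoxycarbonyl member's reaction energy less the methyl member's. From the gas phase to the conductor-like model of toluene, +2.7 kcal/mol is the shift of the methyl member's reaction energy and +2.9 kcal/mol that of the methoxycarbonyl member's; with its sign, the difference is +1.9 kcal/mol before and +2.1 kcal/mol after the change, 0.2 kcal/mol apart. Within the class (289 counted pairs from 214 reactions), the median sizes are 3.3 kcal/mol for the shift of a reaction energy and 0.5 kcal/mol for the change of a difference; in eight pairs out of ten the change stays at 0.9 kcal/mol or less; ranking is possible in the gas phase for 224 pairs: in the conductor-like model of toluene the ranking comes out the same in 207, opposite in none, too close to call in 17; this pair is part of that count. Given a further pair from this class, the difference in the gas phase is kept as the estimate in the conductor-like model of toluene, with 0.9 kcal/mol either way covering eight cases out of ten; in 207 of the 224 ranked pairs the lower member stays the same; single reaction energies are shifted at least twice as much, 3.3 kcal/mol against 0.5 kcal/mol in the median; the accuracy of the continuum model is not what these counts test. For this pair the rule is off by 0.2 kcal/mol, a miss within the 0.9 kcal/mol that covers eight pairs in ten; the methyl member stays the lower member, in the gas phase and in the conductor-like model of toluene.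

How often such an estimate holds was counted on some computed cases of the class; for further cases it may hold less often.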